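`CO/[CH:1]=[CH:2]/[CH:6]=[O:9].Clc1ccc([CH:4]=[CH2:3])cc1`

Six atoms make up the ring in which the bonds change, C1, C2, C6, O9, C3 and C4, in the step `CO/[CH:1]=[CH:2]/[CH:6]=[O:9].Clc1ccc([CH:4]=[CH2:3])cc1>>CO[C@@H:1]1[CH:2]=[CH:6][O:9][CH2:3][C@@H:4]1c1ccc(Cl)cc1`. As drawn, from left to right, this step is a hetero-Diels-Alder reaction of a heterodiene with an alkene. C1 carries the methoxy group and C4 carries the chlorophenyl ring. Reading the drawing, C1-C4 forms and O9-C3 forms, and the new ring closes. C2-C6 rises to a double bond, while C1-C2, C6-O9 and C4-C3 each drop to a single bond. The transition state is endo.

What has to be known before anyone quotes a barrier for this saddle point? Which kind of energy is meant, counted from which zero, and at which level? How far does each choice move the figure?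

What follows uses the setting, unless another is named: electronic energy, ωB97M-V/def2-TZVP//B3LYP-D3(BJ)/def2-SVP, the gas phase, with a barrier measured from the separated molecules. On that footing the calculation arrives at a barrier of 25.2 kcal/mol in electronic energy above the separated molecules at ωB97M-V/def2-TZVP//B3LYP-D3(BJ)/def2-SVP in the gas phase.

What does zero-point energy do to that figure? Counted in, it yields a barrier of 27.1 kcal/mol in electronic energy with zero-point energy above the separated molecules at ωB97M-V/def2-TZVP//B3LYP-D3(BJ)/def2-SVP in the gas phase. As a shift, the barrier, counted from the separated molecules, rises by 1.9 kcal/mol when electronic energy with zero-point energy takes the place of electronic energy at B3LYP-D3(BJ)/def2-SVP in the gas phase.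

The enthalpy of activation is the difference in enthalpy between the saddle point and the separated molecules. Here the climb comes to a barrier of 26.2 kcal/mol in enthalpy above the separated molecules at ωB97M-V/def2-TZVP//B3LYP-D3(BJ)/def2-SVP in the gas phase. As a shift, the barrier, counted from the separated molecules, moves by 1.0 kcal/mol when enthalpy takes the place of electronic energy at B3LYP-D3(BJ)/def2-SVP in the gas phase: the two values count as about the same.

And free energy? The harmonic treatment brings a barrier of 41.1 kcal/mol in free energy (harmonic, 1 atm) above the separated molecules at ωB97M-V/def2-TZVP//B3LYP-D3(BJ)/def2-SVP in the gas phase. Put as a shift, the barrier, counted from the separated molecules, rises by 15.9 kcal/mol when free energy (harmonic, 1 atm) takes the place of electronic energy at B3LYP-D3(BJ)/def2-SVP in the gas phase.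

What of the low modes? Their treatment yields a barrier of 41.7 kcal/mol in free energy (low modes after Grimme, 1 atm) above the separated molecules at ωB97M-V/def2-TZVP//B3LYP-D3(BJ)/def2-SVP in the gas phase. Seen as a shift, the barrier, counted from the separated molecules, rises by 16.5 kcal/mol when free energy (low modes after Grimme, 1 atm) takes the place of electronic energy at B3LYP-D3(BJ)/def2-SVP in the gas phase.

The standard state still has to be named. Changing it yields a barrier of 39.2 kcal/mol in free energy (harmonic, 1 M) above the separated molecules at ωB97M-V/def2-TZVP//B3LYP-D3(BJ)/def2-SVP in the gas phase, and also a barrier of 39.8 kcal/mol in free energy (low modes after Grimme, 1 M) above the separated molecules at ωB97M-V/def2-TZVP//B3LYP-D3(BJ)/def2-SVP in the gas phase. As shifts, the barrier, counted from the separated molecules, rises by 14.0 kcal/mol when free energy (harmonic, 1 M) takes the place of electronic energy at B3LYP-D3(BJ)/def2-SVP in the gas phase, and the barrier, counted from the separated molecules, rises by 14.6 kcal/mol when free energy (low modes after Grimme, 1 M) takes the place of electronic energy at B3LYP-D3(BJ)/def2-SVP in the gas phase.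

How much hangs on the level? One set of structures, the saddle point and the minima on both sides as optimised at B3LYP-D3(BJ)/def2-SVP, gives a barrier in electronic energy above the separated molecules in the gas phase of 19.4 kcal/mol at B3LYP-D3(BJ)/def2-SVP, 16.9 kcal/mol at PBE0-D3(BJ)/def2-SVP, 27.0 kcal/mol at ωB97X-D/def2-TZVP and 25.2 kcal/mol at ωB97M-V/def2-TZVP. One at a time, going from B3LYP-D3(BJ)/def2-SVP to PBE0-D3(BJ)/def2-SVP//B3LYP-D3(BJ)/def2-SVP, in electronic energy in the gas phase, lowers the barrier, counted from the separated molecules, by 2.5 kcal/mol, and going from B3LYP-D3(BJ)/def2-SVP to ωB97X-D/def2-TZVP//B3LYP-D3(BJ)/def2-SVP, in electronic energy in the gas phase, raises the barrier, counted from the separated molecules, by 7.6 kcal/mol.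

Where does the step lead? The step has a reaction energy that comes to -12.1 kcal/mol in electronic energy between the minima at the two ends of the path at ωB97M-V/def2-TZVP//B3LYP-D3(BJ)/def2-SVP in the gas phase. It also has a reaction energy that comes to -7.5 kcal/mol in electronic energy between the minima at the two ends of the path at B3LYP-D3(BJ)/def2-SVP in the gas phase.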